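`O=[N+]([O-])/[CH:4]=[CH:2]/[CH:1]=[CH2:9].O=[N+]([O-])[C:8]#[C:6]C(F)(F)F>>O=[N+]([O-])[C@@H:4]1[CH:2]=[CH:1][CH2:9][C:6](C(F)(F)F)=[C:8]1[N+](=O)[O-]`

`CC/[CH:4]=[CH:2]/[CH:1]=[CH2:9].O=[N+]([O-])[C:8]#[C:6]C(F)(F)F>>CC[C@@H:4]1[CH:2]=[CH:1][CH2:9][C:6](C(F)(F)F)=[C:8]1[N+](=O)[O-]`

One class holds both reactions shown: taken from left to right as drawn, either one is a Diels-Alder reaction with an alkyne as the dienophile.

Both members share the alkyne on the left-hand side, in which C8 carries a nitro group and C6 a trifluoromethyl group. Both also have a diene as the second left-hand molecule, a chain of C9, C1, C2 and C4 with double bonds C9-C1 and C2-C4 joined by the single bond C1-C2. The right-hand side of each member is one molecule, a six-membered ring of C4, C2, C1, C9, C6 and C8. The bonds C9-C6 and C4-C8 are new: they exist on the right-hand side and in neither molecule of the left-hand side. C1-C2 rises to a double bond. C9-C1 drops to a single bond, and C2-C4 drops to a single bond. C6-C8, a triple bond on the left-hand side, is a double bond on the right-hand side. The one group that is changed stands on C4: a nitro group in the nitro member, an ethyl group in the ethyl member. On the left-hand side C4 is an end of the diene chain, and the group sits directly on an atom whose bonds change. On the right-hand side the group is still on C4, now a ring atom bonded to C2 and C8, which places it on one end of the new bond C4-C8 and next to C8, with C6 further off.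

Only the medium changes; the reaction energies stay electronic and at B3LYP-D3(BJ)/def2-SVP; a reaction energy is, for both members, the difference between the separate, relaxed molecules of the two sides, left-hand side subtracted from right-hand side; in the solvent model no structure is relaxed again: reactants and products stand as optimised in the gas phase; which member has the lower, that is the more negative, reaction energy is said only for differences above 1.0 kcal/mol. The nitro member's reaction energy in the gas phase amounts to -82.0 kcal/mol, the ethyl member's to -87.0 kcal/mol, so that the ethyl member lies 5.0 kcal/mol lower. For the reaction energy in a conductor-like polarizable continuum model of acetonitrile the calculation returns -81.8 kcal/mol for the nitro member and -87.3 kcal/mol for the ethyl member: the ethyl member is lower in reaction energy by 5.5 kcal/mol. The ethyl member's reaction energy less the nitro member's equals the energy of an exchange on paper, in which the ethyl member's reaction runs forwards and the nitro member's backwards. As the medium changes, the nitro member's reaction energy shifts by +0.2 kcal/mol, the ethyl member's by -0.3 kcal/mol: the difference goes from -5.0 kcal/mol to -5.5 kcal/mol, a change of 0.5 kcal/mol. Within the class (112 counted pairs from 157 reactions), this change of medium shifts a reaction energy by 1.0 kcal/mol and the difference within a pair by 0.4 kcal/mol, median sizes; in eight pairs out of ten the difference changes by at most 0.9 kcal/mol; a lower member is named in the gas phase in 92 pairs; in the conductor-like model of acetonitrile that member stays lower in 84, gives way in none, and the call is too close in 8; this pair is one of the pairs counted for the class. In the case of one more pair from this class, take the difference as it stands in the gas phase and use that value in the conductor-like model of acetonitrile: eight pairs out of ten stay within 0.9 kcal/mol; the ranking is kept in 84 of 92 ranked pairs; one reaction energy alone shifts by 1.0 kcal/mol in the median, at least double the 0.4 kcal/mol of a difference; the 0.9 kcal/mol reflects how the differences scatter, not how accurate the continuum model is. The rule, applied to this pair, misses by 0.5 kcal/mol, within the 0.9 kcal/mol allowed; and the ethyl member keeps the lower reaction energy from the gas phase to the conductor-like model of acetonitrile.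

How often such an estimate holds was counted on some computed cases of the class; for further cases it may hold less often.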